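What sits at the atoms that react? One molecule is `FC(F)(F)[C:9]#[N+:5][S-:2]`: a chain of three atoms, C9, N5 and S2, with a trifluoromethyl group on C9. S2 stands at the end of the chain and carries a formal negative charge, N5 a formal positive one. The other is `CCS(=O)(=O)[C:3]#[N:8]`, whose cyano group, C3 and N8, is bonded through C3 to the sulfur of an ethylsulfonyl group; N8 stands at the open end.

What comes out? One molecule, `CCS(=O)(=O)[c:3]1[s:2][n:5][c:9](C(F)(F)F)[n:8]1`.

As drawn, from left to right, this step is a 1,3-dipolar cycloaddition of a nitrile sulfide to a cyano group.

Which bonds are new? Two bonds form, and each joins an atom of one molecule to an atom of the other. S2-C3 is a new bond between the sulfur end of the chain and the carbon of the cyano group. C9-N8 is a new bond between the carbon of the chain and the nitrogen of the cyano group.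

What has become of the old bonds? The drawing breaks none of them. C9-N5 and N8-C3 are triple bonds on the reactant side; in a Kekulé drawing of the product each is a double bond.

What does the new ring hold? It has five members: one sulfur, two nitrogens and two carbons. The product carries no formal charges.

Throughout this class two molecules become one; the two reaction energies told here are taken between the separate, relaxed molecules of the two sides, as the product side's energy less the reactant side's; the geometries, the harmonic frequencies and the energies all come from one level, B3LYP-D3(BJ)/def2-SVP in the gas phase; each species counts as an ideal gas at 1 atm, 298.15 K.

The electronic reaction energy of this step, -67.5 kcal/mol, becomes -50.2 kcal/mol in free energy: the correction amounts to +17.3 kcal/mol.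

Two molecules end as one, so free motion has turned into vibration: the entropy term alone comes to +14.8 kcal/mol; the remaining +2.5 kcal/mol of the correction comes from zero-point energy and thermal enthalpy.

Class aside, over 22,021 computed steps in which two molecules become one, none larger than 28 non-hydrogen atoms, the middle one of the corrections is +18.1 kcal/mol; four in five stay between +16.1 kcal/mol and +19.7 kcal/mol; where no class is known, add 18.1 kcal/mol to the electronic reaction energy and keep a margin of 2.0 kcal/mol. That margin comes from the classes counted, most of them cycloadditions, and does not hold for every class: many steps that join two molecules add only about 15 kcal/mol.

In this one class 61 steps are counted: median correction +17.4 kcal/mol, four fifths of them between +16.4 kcal/mol and +18.3 kcal/mol; this step's own correction lies inside that range.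

For a further step of the class: add 17.4 kcal/mol to its electronic reaction energy to obtain the one in free energy; margin 1.0 kcal/mol, that range's farthest reach from its median; what the margin covers is the correction's spread, not the error of a reaction energy.

The coarser rule, worked on this step, gives -49.4 kcal/mol where the calculation has -50.2 kcal/mol: 0.8 kcal/mol apart, inside the coarser rule's margin of 2.0 kcal/mol.

With the class's median instead, -67.5 kcal/mol plus 17.4 kcal/mol makes -50.1 kcal/mol, 0.1 kcal/mol away from the computed -50.2 kcal/mol, inside the class's margin of 1.0 kcal/mol; here the class's rule comes nearer.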